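`C[C@@H:2]1[O:5][C:8](=O)[CH2:7][CH:4]=[C:6]1c1cc(F)cc(F)c1`

A: The reactant has a six-membered ring with an ester group built into it.

B: What sits on the atoms that matter?

A: C2 carries a methyl group and is bonded to the ring oxygen O5. Next to C2 stands C6, which carries the difluorophenyl group and a double bond to C4. C8 is the carbonyl carbon, with the methylene carbon C7 beside it.

B: And the step as drawn?

A: It runs `C[C@@H:2]1[O:5][C:8](=O)[CH2:7][CH:4]=[C:6]1c1cc(F)cc(F)c1>>C/[CH:2]=[C:6](/c1cc(F)cc(F)c1)[CH:4]=[CH2:7].O=[C:8]=[O:5]`.

A: As drawn, from left to right, this step is a retro-hetero-Diels-Alder loss of carbon dioxide from a 3,6-dihydro-2-pyranone to a diene.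

B: Which bonds change?

A: C7-C8 breaks and C2-O5 breaks. C7-C4 rises to a double bond, C6-C2 rises to a double bond, and C4-C6 drops to a single bond. O5-C8 gains double-bond character.

B: What is open, then? How high is the saddle point, how far does that number move with the kind of energy, and how far with the level on the same geometries?

A: Barriers are counted from the reactant at its lowest located minimum; unless something else is named they are given in electronic energy, in the gas phase, at ωB97M-V/def2-TZVP//B3LYP-D3(BJ)/def2-SVP. For this step the calculation finds a barrier in electronic energy above the reactant at its lowest located minimum at ωB97M-V/def2-TZVP//B3LYP-D3(BJ)/def2-SVP in the gas phase that comes to 50.5 kcal/mol.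

B: That is bare electronic energy. What comes next?

A: Zero-point energy is the vibrational energy a molecule keeps even at absolute zero. With that term included, the step has a barrier in electronic energy with zero-point energy above the reactant at its lowest located minimum at ωB97M-V/def2-TZVP//B3LYP-D3(BJ)/def2-SVP in the gas phase that comes to 47.7 kcal/mol.

B: And enthalpy?

A: The step has a barrier in enthalpy above the reactant at its lowest located minimum at ωB97M-V/def2-TZVP//B3LYP-D3(BJ)/def2-SVP in the gas phase that comes to 48.0 kcal/mol.

B: Free energy, at both standard states?

A: The harmonic treatment brings a barrier in free energy (harmonic, 1 atm) above the reactant at its lowest located minimum at ωB97M-V/def2-TZVP//B3LYP-D3(BJ)/def2-SVP in the gas phase that comes to 47.7 kcal/mol. The other standard state comes with a barrier in free energy (harmonic, 1 M) above the reactant at its lowest located minimum at ωB97M-V/def2-TZVP//B3LYP-D3(BJ)/def2-SVP in the gas phase that comes to 47.7 kcal/mol.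

B: And the low modes?

A: For those the calculation has a barrier in free energy (low modes after Grimme, 1 atm) above the reactant at its lowest located minimum at ωB97M-V/def2-TZVP//B3LYP-D3(BJ)/def2-SVP in the gas phase that comes to 47.6 kcal/mol. The same treatment at the other standard state yields a barrier in free energy (low modes after Grimme, 1 M) above the reactant at its lowest located minimum at ωB97M-V/def2-TZVP//B3LYP-D3(BJ)/def2-SVP in the gas phase that comes to 47.6 kcal/mol.

B: Now the levels, on unchanged geometries.

A: With the saddle point and the minima on both sides kept as optimised at B3LYP-D3(BJ)/def2-SVP, the barrier in electronic energy above the reactant at its lowest located minimum in the gas phase comes to 44.6 kcal/mol at B3LYP-D3(BJ)/def2-SVP, 43.8 kcal/mol at B3LYP-D3(BJ)/6-31G(d), 49.9 kcal/mol at PBE0-D3(BJ)/def2-SVP, 49.5 kcal/mol at ωB97X-D/def2-TZVP and 50.5 kcal/mol at ωB97M-V/def2-TZVP.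

B: And each against the level of the geometry?

A: For the change of basis set alone, going from B3LYP-D3(BJ)/def2-SVP to B3LYP-D3(BJ)/6-31G(d)//B3LYP-D3(BJ)/def2-SVP, in electronic energy in the gas phase, moves the barrier, counted from the reactant at its lowest located minimum, by 0.8 kcal/mol, which counts as about the same. For the change of functional on the same basis set, going from B3LYP-D3(BJ)/def2-SVP to PBE0-D3(BJ)/def2-SVP//B3LYP-D3(BJ)/def2-SVP, in electronic energy in the gas phase, raises the barrier, counted from the reactant at its lowest located minimum, by 5.3 kcal/mol. For the third comparison, going from B3LYP-D3(BJ)/def2-SVP to ωB97X-D/def2-TZVP//B3LYP-D3(BJ)/def2-SVP, in electronic energy in the gas phase, raises the barrier, counted from the reactant at its lowest located minimum, by 4.9 kcal/mol.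

B: Where does the step lead?

A: The path shows a reaction energy in electronic energy between the minima at the two ends of the path at ωB97M-V/def2-TZVP//B3LYP-D3(BJ)/def2-SVP in the gas phase that comes to 2.9 kcal/mol. The step also has a reaction energy in electronic energy between the minima at the two ends of the path at B3LYP-D3(BJ)/def2-SVP in the gas phase that comes to 2.4 kcal/mol.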